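The forecaster could see the drawn structures, the list of bonds that change and the kind of calculation asked for; it could see no length, no bond order and no energy. The reactant is `CCOCN(N)N`, labelled `C[CH2:1][O:7][CH2:8][N:5](N)N`. An ethyl group is bonded through its methylene carbon C1 to the ether oxygen O7, O7 is bonded to the methylene carbon C8, and C8 is bonded to the nitrogen N5, which bears two amino groups. The products are formaldehyde, `[CH2:8]=[O:7]`, and `C[CH2:1][N:5](N)N`. Between the two drawings C1-N5 forms. C1-O7 breaks. C8-N5 breaks as well, and C8-O7 rises to a double bond. The reacting atoms C1, O7, C8 and N5 form a ring of four atoms at the transition state.

The forecaster reasoned that a saturated carbon handed from O7 to N5 inside so small a ring would be costly. It reasoned that C1 would have to be bonded to both heteroatoms at once, with poor orbital overlap. The forecaster thought that the substituents would give only some help. The two amino groups were expected to make N5 a stronger nucleophile toward C1 and an acceptable leaving group from C8. The lone pair on O7 was expected to push toward C8 as the carbonyl group develops. The methyl group on C1 was expected to stabilise the partly detached carbon slightly. The forecaster concluded that the barrier would be that of an unfavourable four-centre alkyl shift, eased somewhat by the lone pairs of the heteroatoms. For the geometry the forecaster pictured a balanced saddle point, with both breaking bonds stretched to a like degree. It reasoned that C1-O7 would be the longer of the two, since C1 is the migrating centre and was expected to carry the positive charge. It reasoned that C8-N5 would be somewhat shorter, since the carbonyl group was expected to be only partly formed. The forecaster therefore judged that the transition state would be central.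

The energies are electronic energies at B3LYP-D3/TZVP in the gas phase, each side as the set optimised it, each molecule on its own: the energies and the saddle point come from the RGD1 data set, which assigned the saddle point to this reaction with a trained classifier and reports no path followed from it at a DFT level. Ours are the bond orders (Wiberg, IAO basis) and the IAO charges, at B3LYP-D3(BJ)/def2-SVP on the set's geometries.

The geometry of the four-membered ring comes first, beginning with the bond from the ethyl carbon to the oxygen. The optimised saddle point has a C1-O7 distance of 2.22 Å at the transition state. For this length, the forecast of 2.05 Å for C1-O7 came out 0.17 Å too short. The new contact on the other side of C1 appears as a C1-N5 distance of 2.18 Å. The second breaking bond, between the methylene carbon and the nitrogen, shows a C8-N5 distance of 1.49 Å. The forecast of 1.95 Å for C8-N5 came out 0.46 Å too long. The bond orders describe the same two bonds: the bond order of C1-O7 at the transition state, 0.39, is smaller than that of C8-N5, 0.89. The carbonyl bond in the making has a C8-O7 bond order of 1.15 at the transition state.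

Each bond's share of its change can be read next: C1-O7 has made 60% of its change in bond order, and C1-N5 has made 38% of its change in bond order. For the bond to the methylene carbon, C8-N5 has made 12% of its change in bond order. Averaged over the ring, the three forming and breaking bonds have made 37% of their change in bond order on average. On the position of the saddle point, the blind forecast that the transition state would be central does not hold: the transition state is early.

The energies remain. Between the reactant and the two products the calculation finds a reaction energy that comes to 14.1 kcal/mol. The back reaction, from formaldehyde and the ethyl-substituted nitrogen compound, has a 51.4 kcal/mol reverse barrier above the separate products. In the forward direction the saddle point stands at a barrier of 65.5 kcal/mol above the reactant. As to that height, the blind forecast of 48.0 kcal/mol for the barrier came out 17.5 kcal/mol too low.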